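Start with the drawing, and read it with me: `[F:8][C:4][F:3].CC(C)(c1ccc(C#N)cc1)[C:7]#[CH:2]>>CC(C)(c1ccc(C#N)cc1)[C:7]1=[CH:2][C:4]1([F:8])[F:3]`. C4 is the carbene carbon, and it carries two fluorines. C2 is the alkyne end that bears hydrogen. C7 is the other alkyne carbon, and it is bonded to a quaternary carbon with two methyl groups and an aryl ring. Two bonds form, C4-C2 and C4-C7. The product, `CC(C)(C1=CC1(F)F)c1ccc(C#N)cc1`, holds a three-membered ring.

What has been changed? The phenyl member starts from `[CH:2]#[C:7]C(C)(C)c1ccccc1`, and the 4-cyanophenyl member starts from `[CH:2]#[C:7]C(C)(C)c1ccc(C#N)cc1`. The one difference is a cyano group at the para position of the ring. Where does it sit relative to the reacting atoms? Further off: it is on neither C2 nor C7, nor next to them, and the quaternary carbon stands between the ring and C7.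

What would you predict from the structures alone? The forecaster reasoned that the carbene would act as an electrophile, drawing density out of the triple bond. It reasoned that the saturated quaternary carbon would interrupt conjugation, and that only a weak inductive effect would reach the alkyne. The cyano group should then deplete the triple bond slightly, and the 4-cyanophenyl member should have the slightly higher barrier. The forecaster concluded that the phenyl member would lie a shade lower and that the two barriers would be about the same.

Unless something else is named, barriers are counted from the separated molecules and given in electronic energy, in the gas phase, at ωB97M-V/def2-TZVP//B3LYP-D3(BJ)/def2-SVP. Now the ordering of the two barriers: the blind forecast that the two barriers would come out about the same does not hold: the barrier in electronic energy above the separated molecules at ωB97M-V/def2-TZVP//B3LYP-D3(BJ)/def2-SVP in the gas phase for the phenyl member, 12.2 kcal/mol, is higher than that for the 4-cyanophenyl member, 11.0 kcal/mol. As for the size of the gap, the blind forecast of 0.3 kcal/mol for the gap between the two barriers in electronic energy above the separated molecules at ωB97M-V/def2-TZVP//B3LYP-D3(BJ)/def2-SVP in the gas phase came out 0.9 kcal/mol too small. In the calculation, the barrier in electronic energy above the separated molecules at ωB97M-V/def2-TZVP//B3LYP-D3(BJ)/def2-SVP in the gas phase of the 4-cyanophenyl member lies 1.2 kcal/mol below that of the phenyl member.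

What do the two transition states look like? Charges are IAO charges and bond orders are Wiberg bond orders in the IAO basis, at B3LYP-D3(BJ)/def2-SVP. Which bonds do you ask about? C4-C7 forms at the carbon that bears the quaternary centre, and C4-C2 forms at the carbon that bears hydrogen. For these two bonds and for the charges on the three reacting carbons, the two members are about the same in the share of its change in bond order that C4-C2 has made, the share of its change in bond order that C4-C7 has made, the charge on C4, the charge on C2 and the charge on C7, all at the transition state. Where on the path do the saddle points stand? The transition state is early in both members.

Where does the step end? The reaction energy in electronic energy between the separate, relaxed molecules of the two sides at ωB97M-V/def2-TZVP//B3LYP-D3(BJ)/def2-SVP in the gas phase for the phenyl member, -51.0 kcal/mol, and that for the 4-cyanophenyl member, -51.0 kcal/mol, are about the same.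

And at the level used for the geometry? The barrier in electronic energy above the separated molecules at B3LYP-D3(BJ)/def2-SVP in the gas phase for the 4-cyanophenyl member, 3.7 kcal/mol, is lower than that for the phenyl member, 5.7 kcal/mol.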